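Which bonds have to be made and broken in `C[C:2]1=[CH:10][CH2:5][CH2:6][CH:13]=[C:3]1c1ccco1.[CH:7]#[CH:9]>>C[c:2]1[cH:10][cH:5][cH:6][cH:13][c:3]1-c1ccco1.[CH2:7]=[CH2:9]`? As drawn, from left to right, this step is a transfer of two hydrogens from a cyclohexadiene to an alkyne, drawn as one step. H5-C7 and H6-C9 are the new bonds on the product side; H5-C5 and C6-H6 are gone.

What stands on the left? Ethyne, whose carbons C7 and C9 carry one hydrogen each, and a six-membered carbon ring. In that ring C2-C10 and C13-C3 are double bonds, and C5 and C6 are neighbouring methylene carbons joined by the single bond C5-C6. A methyl group sits on C2, and C3 bears a furan ring through the furan carbon next to its oxygen.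

What stands on the right? Ethene, and a benzene ring that bears the methyl group and the furan ring on neighbouring carbons.

What changes at the reacting atoms? H5 passes from C5 to C7, and H6 passes from C6 to C9. Each of C5 and C6 is left with one hydrogen, and each of C7 and C9 now has two. C5-C6, C5-C10 and C6-C13 gain double-bond character in the benzene ring, while C2-C10 and C13-C3 give up their drawn double bonds. C7-C9, a triple bond in ethyne, is a double bond in ethene.

Electronic energies in the gas phase are used throughout; by reaction energy is meant the difference between the separate, relaxed molecules of the two sides; one set of geometries, optimised at B3LYP-D3(BJ)/def2-SVP, serves both levels. From B3LYP-D3(BJ)/def2-SVP to B3LYP-D3(BJ)/def2-TZVP this step's reaction energy goes from -56.0 kcal/mol to -54.7 kcal/mol: the reaction energy shifts by +1.3 kcal/mol. Within the class, over 46 counted steps, the shift has a median of +0.9 kcal/mol, eight of ten from +0.6 kcal/mol to +1.4 kcal/mol; among those counted, this step lies inside that span. With a further step of this class in hand, the reaction energy at B3LYP-D3(BJ)/def2-TZVP is estimated as the one at B3LYP-D3(BJ)/def2-SVP plus 0.9 kcal/mol; 0.5 kcal/mol is the margin (how far that span reaches from its median); such a margin covers the move from one level to the other and says nothing of the error left at the second; the margin, 0.5 kcal/mol, is more than half of the median's 0.9 kcal/mol: the rule tells which way the reaction energy shifts rather than by how much. For this step the rule yields -56.0 kcal/mol plus 0.9 kcal/mol, that is -55.1 kcal/mol; the value computed at B3LYP-D3(BJ)/def2-TZVP is -54.7 kcal/mol; the difference, 0.4 kcal/mol, is inside the margin; the rule aside, 1.3 kcal/mol separates the value at B3LYP-D3(BJ)/def2-SVP from the value at B3LYP-D3(BJ)/def2-TZVP.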